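First thought on seeing the board, from someone who has only the structures to go on: here is a ring that loses a small molecule, `CO[C:7]1=[CH:9][C@@H:2](C)[C:8](=O)[O:6][CH2:5]1>>CO[C:7](/[CH:9]=[CH:2]/C)=[CH2:5].O=[C:8]=[O:6]`. The step drawn here, read from left to right, is a retro-hetero-Diels-Alder loss of carbon dioxide from a 3,6-dihydro-2-pyranone to a diene. Let us read the left-hand side atom by atom. The molecule on the left is a six-membered ring. C7 carries the methoxy group and a double bond to C9. C9 is joined to C2, which bears the methyl group. C2 is joined to the carbonyl carbon C8, C8 to the ring oxygen O6, O6 to the methylene carbon C5, and C5 closes the ring back to C7. Two bonds break, C2-C8 and C5-O6. C9-C7 drops to a single bond, while C2-C9, C7-C5 and O6-C8 each rise to a double bond.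

Now we follow the forecaster, who had nothing else in front of it. The forecaster reasoned that two single bonds would have to loosen at one saddle point. It reasoned that the methoxy group on C7 should help with that. Positive character should build on C5 with the stretching of C5-O6, and the forecaster mistakenly thought it should spread over C7 and the methoxy oxygen, though C7 is the middle carbon of the allyl unit and such a charge is shared with C9 instead. The forecaster expected negative character to go to the departing fragment. The forecaster concluded that the carbon-oxygen bond should run ahead. The methyl group on C2 should give little help, so C2-C8 should stay relatively intact and should be the shorter of the two breaking bonds at the saddle point. The forecaster argued that a very stable linear molecule and a conjugated diene should make the step exothermic, so the saddle point should not sit late. It reasoned that the supposed polar help from the methoxy group should bring the barrier below that of an unactivated ring of this kind. The forecaster guessed a figure for the barrier, a length for each breaking bond and a central saddle point.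

We turn to the calculation and start with the energies. For everything that comes, energies are given in electronic energy at M06-2X/def2-TZVP//B3LYP-D3(BJ)/def2-SVP in the gas phase, unless something else is named, and a barrier is counted from the minimum at the reactant end of the path. Both ends of the path go on the board first, with a reaction energy of -7.9 kcal/mol in electronic energy between the minima at the two ends of the path at M06-2X/def2-TZVP//B3LYP-D3(BJ)/def2-SVP in the gas phase. And how high is the pass between them? In the calculation, on the geometries optimised at B3LYP-D3(BJ)/def2-SVP, the saddle point's and those of the minima on both sides, the barrier in electronic energy above the minimum at the reactant end of the path in the gas phase comes to 38.4 kcal/mol at B3LYP-D3(BJ)/def2-SVP, 37.3 kcal/mol at B3LYP-D3(BJ)/6-31G(d), 45.0 kcal/mol at M06-2X/6-311+G(d,p), 46.1 kcal/mol at ωB97X-D/def2-SVP and 45.9 kcal/mol at M06-2X/def2-TZVP. The blind forecast of 33.0 kcal/mol for the barrier in electronic energy above the minimum at the reactant end of the path at M06-2X/def2-TZVP//B3LYP-D3(BJ)/def2-SVP in the gas phase lies 12.9 kcal/mol under the calculated value.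

Next come the two bonds that must go, and we take the carbon-carbon one to begin with. The optimised structures have C2-C8 measuring 1.53 Å at the reactant end of the path, then C2-C8 measuring 1.77 Å at the transition state. The forecast of 2.02 Å for C2-C8 is 0.25 Å longer than the calculated value. We do the same for the ring oxygen. Here the computed geometries give C5-O6 measuring 1.42 Å at the reactant end of the path, then C5-O6 measuring 2.13 Å at the transition state. The forecast of 2.20 Å for C5-O6 is 0.07 Å longer than the calculated value and counts as a hit.

Lengths alone leave us short of a full account of the bonding, so we add a second measure. For that measure, bond orders are Wiberg bond orders in the IAO basis and charges are IAO charges, at B3LYP-D3(BJ)/def2-SVP. Comparing the two breaking bonds, the bond order of C2-C8 at the transition state, 0.62, is larger than that of C5-O6, 0.32. Around the carbon chain we read C2-C9 with a bond order of 1.26 at the transition state, C7-C5 with a bond order of 1.39 and C9-C7 with a bond order of 1.39. In the departing molecule we read O6-C8 with a bond order of 1.49.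

What about the motion across the top? The path has a single imaginary frequency of 588i cm-1. Of the stretching of the two breaking bonds in the imaginary mode, C2-C8 makes up 56%. The path runs in one stage. Along the path C2-C8 lags behind C5-O6.

How far has each bond come at the top? C2-C8 has made 34% of its change in bond order at the transition state, and C5-O6 has made 66% of its change in bond order. On average the two breaking bonds stand at 50% of their change in bond order. The blind forecast that the transition state would be central holds: this is a central transition state.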